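Notes to self. Start at the reactant end of the path, with every bond still as drawn on the left: `CC(=O)[C:9]#[N+:3][O-:2].CC[C:8]#[CH:6]>>CC[c:8]1[o:2][n:3][c:9](C(C)=O)[cH:6]1`. The step drawn here, read from left to right, is a 1,3-dipolar cycloaddition of a nitrile oxide to an alkyne.

Take the nitrile oxide, `CC(=O)[C:9]#[N+:3][O-:2]`, and read along its chain: a methyl group, a carbonyl carbon with its oxygen, then C9, N3 and O2. The methyl group and the carbonyl together make an acetyl group, and that group stands directly on C9. C9 has two neighbours, the carbonyl carbon and N3, and carries no hydrogen. C9 and N3 are joined by a triple bond. N3 bears the formal plus charge. O2 bears the formal minus charge and is the end of the chain, bonded to N3 alone.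

Now the alkyne, `[CH:6]#[C:8]CC`, which has no formal charges. Its triple bond joins C6 and C8. C6 is the terminal carbon and bears one hydrogen. C8 is the internal carbon and bears an ethyl group.

Which ends meet? The labels say it: C9 goes to C6, and O2 goes to C8. So the acetyl-bearing carbon of the nitrile oxide meets the hydrogen-bearing carbon of the alkyne, and the oxygen end meets the ethyl-bearing carbon. C9-C6 forms, O2-C8 forms, and those are the two new bonds. No bond breaks as drawn, and N3 and O2 stay joined.

The right-hand side is `CC[c:8]1[cH:6][c:9](C(C)=O)[n:3][o:2]1`, an isoxazole. Walk its five-membered ring: C8, O2, N3, C9, C6, and back to C8. The ethyl group stands on C8, next to O2. The acetyl group stands on C9, next to N3. C6 keeps its hydrogen and lies between C9 and C8. The formal charges are gone from the drawing. C9-N3 and C6-C8, triple bonds on the left, are ring bonds on the right.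

Between the two ends lies one saddle point, where the reacting atoms form a ring of five atoms: C9, N3, O2, C8 and C6. The path runs down from it to both ends. How far have C9-C6 and O2-C8 come there, and where does this step stand among its like?

Energies are electronic, at B3LYP-D3(BJ)/def2-SVP in the gas phase, counted from the complex of the two partners; how far a bond has come means the share made of its change in Wiberg bond order between the path's two ends. 11.6 kcal/mol is the barrier, -79.2 kcal/mol the reaction energy. At the saddle point C9-C6 measures 2.15 Å (bond order 0.26) and O2-C8 measures 2.71 Å (bond order 0.12). There the two forming bonds have come 16% of their way on the mean; in its class, 118 steps computed alike, the median is 18% and eight of ten lie between 16% and 20%: this step lies at the lower edge of that span, within a point of its end. Cut in two at their median reaction energy, -76.2 kcal/mol, these steps part so: the more downhill half has its saddle points at a median of 17%, the other half at 19%: in this class the bonds have come less far at the saddle points of the more downhill steps; this step is of the more downhill half. Beside two other classes computed alike, from the most downhill on, each with its median reaction energy and the median of how far the bonds have come at its saddle points: this step's class, 118 steps: -76.2 kcal/mol, 18%; a cycloreversion of a primary ozonide to a carbonyl oxide and a carbonyl compound, 32 steps: -10.1 kcal/mol, 54%; a cheletropic loss of sulfur dioxide from a 3-sulfolene to a diene, 408 steps: +1.1 kcal/mol, 54%. In this step's class the bonds have come within 2 points of the class's median in eight of ten or more of the steps: so much to allow for on a next step of the class; less far the more downhill that next step is. At the more reliable ωB97M-V/def2-TZVP the median reaction energy for the cheletropic loss of sulfur dioxide from a 3-sulfolene to a diene would be about +14 kcal/mol in place of +1.1 kcal/mol.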